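What must one know before judging the step `CC(C)=CC[C@H:6]1[C@:9](C)([O:1][C:3](C)=[O:7])C(=O)[C@@H](C([C@H](CC)C)=O)[C@](C)(CCC=C(C)C)C1>>C(C[C@]1(C)C[C:6](=[C:9](C([C@H]1C([C@@H](C)CC)=O)=O)C)CC=C(C)C)C=C(C)C.[OH:7][C:3](=[O:1])C`?

The forecaster pictured C9 taking on cationic character as the acetate left, and it reasoned from that charge. The drawing shows a loss of acetic acid from an acetate.

What can be read off the drawing? In the reactant, O1 of the acetate sits on C9, and H6 sits on the neighbouring ring atom C6. The ring has six atoms. C9 carries a methyl group and is bonded to the ketone carbon of the ring. Between the two drawn sides O7-H6 forms, while C9-O1 and C6-H6 break. C9-C6 turns into a double bond, O1-C3 becomes a double bond, and C3-O7 turns into a single bond.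

What should that mean for the height of the barrier? The forecaster reasoned that a tertiary C9 would lower the barrier. It also reasoned that the neighbouring ketone would destabilize positive charge there and cancel part of that benefit. The forecaster expected some compensation from conjugation of the new double bond with the ketone and from the alkyl group on C6. H6 was thought to lack any acidifying neighbour. The forecaster argued that bringing the acetate and H6 to the same side of the ring should cost a little energy, but that premise is mistaken: they are already on the same side and need only be aligned. The forecaster judged that the free energy barrier should lie close to the enthalpy barrier because the cyclic transition state would freeze only a few rotors. The forecaster concluded that the barrier should lie a bit above that of a simple tertiary acetate. At the transition state the forecaster expected C9-O1 to be strongly stretched, slightly less than in a purely tertiary case because of the ketone. It expected C6-H6 to be only moderately stretched.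

How high is the climb, then? Counting starts at the path's first minimum, with gas-phase free energy (low modes treated after Grimme, 298 K, 1 atm). The origin of the energies and coordinates is a neural network potential, OrbMol v2. The potential aims to copy ωB97M-V in def2-TZVPD. Each electronic energy holds a correction from a small network trained on similar steps at the potential's target DFT level. This step has a 35.5 kcal/mol barrier: the blind forecast of 41.0 kcal/mol for the barrier lay 5.5 kcal/mol too high. What is the balance between the two sides? The calculation adds an energy of reaction of -10.4 kcal/mol between the two end minima, the products lying together as one complex. The path began from one initial conformer.

How far has each bond changed at the saddle point? Wiberg bond orders come from GFN2-xTB. For the new bond the saddle point shows an O7-H6 bond order of 0.28 in the transition structure and O7-H6 at 1.42 Å at the saddle. The acid among the products has O7-H6 of length 0.97 Å in the path's last minimum. What of the two carbon-oxygen bonds inside the acetate? The transition state has a C3-O7 bond order of 1.43 at the saddle and an O1-C3 bond order of 1.47. The ring bond between the two carbons carries a C9-C6 bond order of 1.31.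

Now C9-O1, the bond to the leaving oxygen. The saddle point has a C9-O1 bond order of 0.24. The computed structure has C9-O1 measuring 1.46 Å at the start of the path. Beside that stands C9-O1 at 2.10 Å at the saddle: the guess of 2.20 Å for C9-O1 lay 0.10 Å too long.

What remains is C6-H6. The saddle point has a C6-H6 bond order of 0.50. The calculation yields C6-H6 at 1.09 Å in the path's first minimum. Opposite it stands C6-H6 at 1.26 Å at the transition state: the forecast of 1.27 Å for C6-H6 came out 0.01 Å too long. The correction enters the electronic energy only, and the thermal terms are the potential's own.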